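A: Here is the drawing: `c1c2OCCOc2ccc1[S:5]([CH:2]1[CH2:3][CH2:4][N:7](S(=O)(c2c(F)cccc2F)=O)[CH2:6][CH2:1]1)(=O)=O`

B: Start at the benzene ring with a fluorine on each side of the carbon bonded to sulfur. That sulfur belongs to a sulfonyl group bonded to N7.

A: From N7 the ring runs through C4, C3, C2, C1 and C6 and returns to N7. C2 holds S5, a second sulfonyl group, and S5 carries a benzene ring fused to a dioxine ring.

B: The moving part is that ring, C3-C4-N7-C6-C1-C2. No bond forms or breaks: this is a piperidine ring leaving its chair.

A: Where do the numbers come from?

B: The origin of the energies and coordinates is a neural network potential named OrbMol v2.

A: What do the end points look like?

B: The two minima are a chair and a boat-like form. In the chair, S5 on C2 is equatorial.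

A: What did the forecaster reason from the drawing alone?

B: The forecaster began from the familiar cost of twisting a saturated ring, with several bonds eclipsed on the way up and a flexible twist-boat at the end. The withdrawing arylsulfonyl group on N7 seemed to flatten that nitrogen, which ought to ease torsion around C4-N7 and C6-N7 and trim the cost a little against an all-carbon ring. The forecaster then took back part of that saving, for the sulfonyl oxygens crowded the hydrogens on C4 and C6 and the group had to hold its orientation. The sulfonyl on C2 looked set to stay out of the way, with perhaps some added cost where S5 briefly eclipsed the bonds to C1 and C3. Folding might bring the electron-poor difluorophenyl ring toward the electron-rich benzodioxine ring and lower the end point a little, though the forecaster did not look for a full fold. The call was a barrier just under the carbocyclic value and an end point clearly above the start.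

A: And the calculation?

B: The potential stands in for ωB97M-V with def2-TZVPD.

A: Give me the energies.

B: Gas-phase electronic energy is meant, measured from the starting form. The path passes through a saddle point 9.0 kcal/mol above the start. The barrier rests on one initial conformer.

A: How did the forecast do?

B: On the barrier the forecaster gave 9.5 kcal/mol, which is 0.5 kcal/mol too high.

A: And the end of the step?

B: The step ends 3.1 kcal/mol above its start. That leaves a barrier of 5.9 kcal/mol for the way back. For the end minus the start the guess was 4.5 kcal/mol, 1.4 kcal/mol too high.

A: What did the ring atoms do along the path?

B: The total pucker of the ring goes from 0.53 Å in the chair to 0.52 Å at the transition state and to 0.71 Å in the boat-like form. The angle sum at N7 goes from about 355° in the chair to 357° in the transition structure and to about 350° in the boat-like form.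

A: And past this step?

B: The step ends short of the opposite chair, which was left out.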